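Start from the drawing: `C[N-:7][N+:1]#[C:9]C(F)(F)F.CC(C)/[CH:3]=[CH:8]\C>>CC(C)[C@@H:3]1[N:7](C)[N:1]=[C:9](C(F)(F)F)[C@@H:8]1C`. C9 carries the trifluoromethyl group and N7 carries a methyl group, with N1 between them. On the alkene, C3 has an isopropyl group and C8 a methyl group, and the two groups are cis as drawn.

The step drawn here, read from left to right, is a 1,3-dipolar cycloaddition of a nitrile imine to an alkene.

So C9-C8 and N7-C3 are the two new bonds, C8-C3 drops to a single bond, N1-C9 drops from a triple to a double bond, and the product has a ring of five atoms: C3, N7, N1, C9 and C8.

From these structures one would expect the trifluoromethyl group to lower the frontier orbitals of the dipole and make it a reactive partner for a dialkyl alkene. That pairing should keep the barrier in check. The forecaster reasoned that the isopropyl group on C3 and the methyl group on C8 would push the barrier up relative to a terminal alkene. For the whole step, the forecaster reasoned that turning two pi bonds into two sigma bonds would release a great deal of energy, and it argued that the high-energy dipole would add to that. It expected the cis isopropyl and methyl groups in the product to trim that gain slightly.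

Now the actual count. Energies are given in electronic energy at ωB97M-V/def2-TZVP//B3LYP-D3(BJ)/def2-SVP in the gas phase and a barrier is counted from the separated molecules, unless something else is named. The calculation gives an 8.1 kcal/mol barrier at ωB97M-V/def2-TZVP//B3LYP-D3(BJ)/def2-SVP in the gas phase, in electronic energy, above the separated molecules. The blind forecast of 17.0 kcal/mol for the barrier in electronic energy above the separated molecules at ωB97M-V/def2-TZVP//B3LYP-D3(BJ)/def2-SVP in the gas phase came out 8.9 kcal/mol too high.

The two partners also form a complex, a minimum at the reactant end of the path, and that gives the count a second zero. The same saddle point then stands at a 12.3 kcal/mol barrier at ωB97M-V/def2-TZVP//B3LYP-D3(BJ)/def2-SVP in the gas phase, in electronic energy, above the complex of the two partners. Counted from the complex of the two partners the barrier in electronic energy at B3LYP-D3(BJ)/def2-SVP in the gas phase is 7.4 kcal/mol higher than counted from the separated molecules. One caution: in a basis of this size each partner borrows the other's basis functions once the two are close, which lowers the complex and the transition state by a few kcal/mol against the separated molecules (basis-set superposition).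

Next, keep the structures and change the level. Level after level on the same structures (the saddle point and the minima on both sides, from B3LYP-D3(BJ)/def2-SVP), the barrier in electronic energy above the separated molecules in the gas phase reads 2.3 kcal/mol at B3LYP-D3(BJ)/def2-SVP, 5.1 kcal/mol at M06-2X/6-31G(d), 9.6 kcal/mol at M06-2X/def2-TZVP, 9.4 kcal/mol at ωB97X-D/def2-TZVP and 8.1 kcal/mol at ωB97M-V/def2-TZVP. Now the shifts, one at a time. In electronic energy in the gas phase, the change from B3LYP-D3(BJ)/def2-SVP to M06-2X/6-31G(d)//B3LYP-D3(BJ)/def2-SVP raises the barrier, counted from the separated molecules, by 2.8 kcal/mol. Then, in electronic energy in the gas phase, the change from B3LYP-D3(BJ)/def2-SVP to M06-2X/def2-TZVP//B3LYP-D3(BJ)/def2-SVP raises the barrier, counted from the separated molecules, by 7.3 kcal/mol. And for the remaining one, in electronic energy in the gas phase, the change from B3LYP-D3(BJ)/def2-SVP to ωB97X-D/def2-TZVP//B3LYP-D3(BJ)/def2-SVP raises the barrier, counted from the separated molecules, by 7.1 kcal/mol.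

Last, where the step leads. The path ends with a reaction energy of -69.0 kcal/mol at ωB97M-V/def2-TZVP//B3LYP-D3(BJ)/def2-SVP in the gas phase, in electronic energy, between the minima at the two ends of the path. The geometry's own level has a reaction energy of -60.8 kcal/mol at B3LYP-D3(BJ)/def2-SVP in the gas phase, in electronic energy, between the minima at the two ends of the path. The calculation also has a reaction energy of -72.6 kcal/mol at ωB97M-V/def2-TZVP//B3LYP-D3(BJ)/def2-SVP in the gas phase, in electronic energy, between the separate, relaxed molecules of the two sides. The blind forecast of -52.0 kcal/mol for the reaction energy in electronic energy between the separate, relaxed molecules of the two sides at ωB97M-V/def2-TZVP//B3LYP-D3(BJ)/def2-SVP in the gas phase came out 20.6 kcal/mol too high.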